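What the forecaster could see were the two drawn structures and the bonds that change; what it could not see was any number from the calculation. The step as drawn is `C/[N:7]=[CH:3]/[O:5][C:9](=O)c1ccc(F)cc1>>C[N:7]([CH:3]=[O:5])[C:9](=O)c1ccc(F)cc1`. The step drawn here, read from left to right, is a Mumm rearrangement.

In the reactant N7 carries a methyl group and a double bond to C3. C3 bears one hydrogen and is joined by a single bond to O5, and O5 is joined to C9. C9 is a carbonyl carbon attached to an aryl ring with a fluorine atom on it. In the product N7 is bonded to the methyl group, to C3 and to C9, and C3 is doubly bonded to O5. The carbonyl group at C9 and the aryl ring are drawn alike on both sides. Reading across the arrow, N7-C9 forms and O5-C9 breaks. C3-O5 rises to a double bond, and C3-N7 drops to a single bond. Nothing enters the molecule and nothing leaves it.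

The forecaster reasoned that the lone pair on N7 would attack C9 while O5-C9 let go. The forecaster pictured a tight ring through N7, C3, O5 and C9 at the transition state, with C9 roughly tetrahedral and bound partly to N7 and partly to O5. The forecaster argued that such a cyclic transition state should be costly, because the lone pair on N7 would miss its preferred line of approach to the carbonyl and the ring angles would be pinched. The fluorine was thought to be too remote to help the tetrahedral centre much. The forecaster concluded that the bond exchange within a tight ring should force both partial bonds to similar lengths. The forecaster expected a transition state near the middle of the path. The forecaster guessed a value for the barrier and a length for each of N7-C9 and O5-C9.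

Now the calculation. Unless something else is named, an energy here is an electronic energy at ωB97M-V/def2-TZVP on geometries from B3LYP-D3(BJ)/def2-SVP in the gas phase, and a barrier is counted from the minimum at the reactant end of the path. The first question is how high the crossing of C9 from O5 to N7 stands. For this crossing the calculation gives a barrier in electronic energy above the minimum at the reactant end of the path at ωB97M-V/def2-TZVP//B3LYP-D3(BJ)/def2-SVP in the gas phase that comes to 23.1 kcal/mol. The blind forecast of 30.0 kcal/mol for the barrier in electronic energy above the minimum at the reactant end of the path at ωB97M-V/def2-TZVP//B3LYP-D3(BJ)/def2-SVP in the gas phase came out 6.9 kcal/mol too high. The step as a whole comes with a reaction energy in electronic energy between the minima at the two ends of the path at ωB97M-V/def2-TZVP//B3LYP-D3(BJ)/def2-SVP in the gas phase that comes to -15.2 kcal/mol.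

The next question concerns the bond that forms at C9. The optimised structures have N7-C9 at 1.42 Å at the product end of the path and N7-C9 at 1.91 Å at the transition state. The forecast of 1.85 Å for N7-C9 came out 0.06 Å too short, which counts as a hit. The bond that breaks at C9 comes next. Its two computed values are O5-C9 at 1.41 Å at the reactant end of the path and O5-C9 at 1.82 Å at the transition state. The forecast of 1.80 Å for O5-C9 came out 0.02 Å too short, which counts as a hit.

The lengths leave open how the bonding is shared out across the ring atoms. By bond order is meant the Wiberg bond order in the IAO basis, by charge the IAO charge, at B3LYP-D3(BJ)/def2-SVP. Around C9 the calculation finds N7-C9 with a bond order of 0.42 at the transition state and O5-C9 with a bond order of 0.44. Along the bridge through C3 it has C3-O5 with a bond order of 1.33 and C3-N7 with a bond order of 1.60.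

Then come the charges on the atoms of the exchange. On the oxygen side stand O5 with a charge of -0.35 e at the reactant end of the path and O5 with a charge of -0.44 e at the transition state. On the nitrogen side stand N7 with a charge of -0.32 e at the reactant end of the path and N7 with a charge of -0.27 e at the transition state. The migrating carbon appears as C9 with a charge of 0.53 e at the reactant end of the path and C9 with a charge of 0.48 e at the transition state.

How far the exchange has come is the last question. N7-C9 has covered 39% of the way to its product bond order, and O5-C9 has covered 51% of the way to its product bond order. On average the two forming and breaking bonds stand at 45% of their change in bond order. The computed path also has a synchronicity of 0.87 at the transition state. The blind forecast that the transition state would be central holds: the transition state is central.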